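As drawn, `C[C:5](C)([NH2:1])[CH2:9][O:6]O` carries an amino group on the quaternary carbon C5, which also bears two methyl groups, and a hydroperoxy group attached through O6 to the neighbouring methylene carbon C9. In the step `C[C:5](C)([NH2:1])[CH2:9][O:6]O>>C[C:5](C)([O:6]O)[CH2:9][NH2:1]` the two heteroatoms change places. C9-N1 forms and C5-O6 forms. C9-O6 breaks and C5-N1 breaks. The reacting atoms form a ring of four atoms at the transition state. The second member, `C[NH:1][C:5](C)(C)[CH2:9][O:6]O`, has a methyl group in place of one hydrogen on N1, and it reacts by `C[NH:1][C:5](C)(C)[CH2:9][O:6]O>>C[NH:1][CH2:9][C:5](C)(C)[O:6]O`. The change therefore sits directly on an atom that gives up one bond and receives another.

The forecaster reasoned that a methyl group on nitrogen would add electron density and should help the nitrogen reach the methylene carbon. It reasoned also that the added group would take up room in a tight four-centre arrangement, and that it should stabilise the starting minimum by contacts that would be given up in the bridge. The forecaster judged that these two effects would prevail over the electronic help. It therefore expected the hydrogen member to have the lower barrier, and it expected the gap to be small.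

For all energies that follow, the level is ωB97M-V/def2-TZVP//B3LYP-D3(BJ)/def2-SVP in the gas phase and the energies are given in electronic energy, unless something else is named; a barrier is counted from the minimum at the reactant end of the path. On the order of the two barriers, the blind forecast that the hydrogen member would have the lower barrier does not hold: the barrier in electronic energy above the minimum at the reactant end of the path at ωB97M-V/def2-TZVP//B3LYP-D3(BJ)/def2-SVP in the gas phase for the methyl member, 70.9 kcal/mol, is lower than that for the hydrogen member, 75.4 kcal/mol. The blind forecast of 1.5 kcal/mol for the gap by which the hydrogen member would lie below the other, both barriers taken in electronic energy above the minimum at the reactant end of the path at ωB97M-V/def2-TZVP//B3LYP-D3(BJ)/def2-SVP in the gas phase, came out 6.0 kcal/mol too large. Stated from one member to the other, the barrier in electronic energy above the minimum at the reactant end of the path at ωB97M-V/def2-TZVP//B3LYP-D3(BJ)/def2-SVP in the gas phase of the methyl member lies 4.5 kcal/mol below that of the hydrogen member.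

The two transition states can now be inspected bond by bond, beginning at the substituted nitrogen; bond orders are Wiberg bond orders in the IAO basis and charges are IAO charges, at B3LYP-D3(BJ)/def2-SVP. For the two bonds to N1, C9-N1 is further along than C5-N1 at the transition state of the hydrogen member, and at the transition state of the methyl member, C9-N1 is further along than C5-N1. Turning to the two bonds to O6, at the transition state of the hydrogen member, C9-O6 is further along than C5-O6, and at the transition state of the methyl member, C5-O6 is less advanced than C9-O6. In distances, C5-O6 at the transition state of the hydrogen member, 2.43 Å, is longer than C9-O6, 2.29 Å, and C5-O6 at the transition state of the methyl member, 2.46 Å, is longer than C9-O6, 2.32 Å. Along the path, the transition state is central in both members. Set side by side, the two members are about the same in the C9-N1 distance, the C5-O6 distance, the C9-O6 distance, the C5-N1 distance, the charge on C9, the charge on O6 and the charge on C5, all at the transition state. The nitrogen itself is the atom that remains to be examined: the charge on N1 at the transition state of the hydrogen member, -0.40 e, is more negative than that at the transition state of the methyl member, -0.24 e. As to where the step ends, the reaction energy in electronic energy between the minima at the two ends of the path at ωB97M-V/def2-TZVP//B3LYP-D3(BJ)/def2-SVP in the gas phase for the hydrogen member, -2.2 kcal/mol, is higher than that for the methyl member, -3.5 kcal/mol. At the level of the geometries the calculation yields a barrier for the hydrogen member of 77.6 kcal/mol in electronic energy above the minimum at the reactant end of the path at B3LYP-D3(BJ)/def2-SVP in the gas phase. The same treatment gives a barrier for the methyl member of 73.4 kcal/mol in electronic energy above the minimum at the reactant end of the path at B3LYP-D3(BJ)/def2-SVP in the gas phase.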